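On seeing the structures, the forecaster pictured a shift of a carbon group from one carbon to another across a nitrogen. Let us put the reaction on the board so we all look at the same thing: `[H]/N=[C:9](\N)[C@@:2](C)(N)[N:3]=[C:4]=O>>[H]/N=[C:9](\N)[C:4](=O)/[N:3]=[C:2](/C)N`. Reading the drawing ourselves, C9 is the carbon that bears an imino nitrogen and an amino group. In the reactant it is bonded to C2, which also bears a methyl group, an amino group and N3. N3 is doubly bonded to C4, and C4 is doubly bonded to oxygen. In the product C9 is bonded to C4. So between the two drawings C9-C2 breaks and C4-C9 forms, C2-N3 rises to a double bond, and C4-N3 drops to a single bond. The four atoms C9, C2, N3 and C4 make up the ring of the transition state.

Now the reasoning toward the guesses. The forecaster reasoned that C9 could act as a migrating nucleophile through its two nitrogen substituents. It reasoned that C4 would be electrophilic and would welcome the new carbon-carbon bond. At the other end, the forecaster thought that C2 would take on positive character as its bond to C9 loosens, and that the amino lone pair would stabilise this. Against these helps the forecaster argued that a four-membered ring with poor orbital overlap should cost energy, so that the barrier would be appreciable, and it expected the push and the pull to keep the barrier from being prohibitive. The forecaster judged the product to be the more comfortable side, so it expected a transition state that would not lie late, and its guess was central. For the geometry it pictured C9 bound in part to both carbons, and it expected the forming bond to be somewhat longer than the breaking one.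

We turn to what the calculation gives, geometry before energy. The saddle point shows C9-C2 at 2.27 Å and C4-C9 at 2.16 Å at the transition state. So the guess that the forming bond would be longer than the breaking one does not hold. For what comes next we need a convention: charges are IAO charges and bond orders are Wiberg bond orders in the IAO basis, at B3LYP-D3(BJ)/def2-SVP on the data set's geometries. The calculation gives a bond order of 0.24 for C9-C2 at the transition state and a bond order of 0.31 for C4-C9. For the two bonds to nitrogen it gives a bond order of 1.60 for C4-N3 and a bond order of 1.03 for C2-N3. On how far each carbon-carbon bond has changed: C9-C2 stands at 75% of its change in bond order, and C4-C9 stands at 34% of its change in bond order. On average the two forming and breaking bonds stand at 54% of their change in bond order. The charges on the three carbons of the ring are worth writing next to the drawing: the calculation gives a charge of 0.04 e on C9, a charge of 0.47 e on C4 and a charge of 0.37 e on C2.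

Now we need energies, and a word on how they are given: the level is B3LYP-D3/TZVP in the gas phase and the energies are given in electronic energy, unless something else is named; a barrier is counted from the reactant as the data set optimised it on its own. The RGD1 data set reports no path followed from this saddle point at a DFT level; it assigned the saddle point to this reaction with a trained classifier; the energies, at B3LYP-D3/TZVP, are the set's own, and the bond orders and charges are ours, at B3LYP-D3(BJ)/def2-SVP on the set's geometries. The data set lists this step in the opposite direction: the side told here as the reactant is the one that it lists as the product, and the barrier told here is counted from the data set's own energies of the saddle point and of that side. For the climb the calculation gives a barrier in electronic energy at B3LYP-D3/TZVP in the gas phase (above the reactant as the data set optimised it on its own) that comes to 59.9 kcal/mol. Between the two sides it gives a -7.2 kcal/mol reaction energy in electronic energy at B3LYP-D3/TZVP in the gas phase (between the molecules of the two sides, each as the data set optimised it on its own). For the way back it gives a 67.1 kcal/mol reverse barrier in electronic energy at B3LYP-D3/TZVP in the gas phase (above the product as the data set optimised it on its own).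

That leaves the verdicts, item by item. On the barrier: the blind forecast of 31.0 kcal/mol for the barrier in electronic energy at B3LYP-D3/TZVP in the gas phase (above the reactant as the data set optimised it on its own) lies 28.9 kcal/mol under the calculated value. On the breaking bond: the blind forecast of 1.98 Å for C9-C2 at the transition state is 0.29 Å shorter than the calculated value. On the forming bond: the forecast of 2.05 Å for C4-C9 is 0.11 Å shorter than the calculated value and counts as a hit. On the position of the saddle point: the blind forecast that the transition state would be central holds: this is a central transition state.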